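`CC[C:9](CC=O)([CH2:4]C)[Se@@:6](C)=[O:1]`

Student: How does this selenium compound come apart, and how high is the climb on the way?

Tutor: Start with the bonds that have to be made and broken: H4-O1 has to form, while H4-C4 and C9-Se6 have to break, in `CC[C:9](CC=O)([CH2:4]C)[Se@@:6](C)=[O:1]>>CC/[C:9](CC=O)=[CH:4]/C.C[Se:6][OH:1]`. The step drawn here, read from left to right, is a selenoxide syn elimination.

Let us read the reactant, `CC[C:9]([CH2:4]C)(CC=O)[Se@@:6](C)=[O:1]`, atom by atom. C9 is a quaternary carbon: it carries Se6, two ethyl groups and a two-carbon chain that ends in an aldehyde group. Se6 carries a methyl group and the oxygen O1, drawn with a double bond. C4 is the methylene carbon of one of the two ethyl groups; it is bonded directly to C9 and holds H4. So H4 belongs to the carbon next to the one that bears selenium, and O1 is two bonds away from C9.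

Two molecules stand on the right of the arrow. One is `C/[CH:4]=[C:9](/CC)CC=O`, in which C4-C9 rises to a double bond and the aldehyde chain is still attached to C9. The other is `C[Se:6][OH:1]`, in which Se6-O1 drops to a single bond, Se6 holds its methyl group and O1, and O1 holds the former H4. The atoms to keep in view are therefore C4, C9, Se6, O1 and H4.

Two conventions come first. The setting, unless another is named: electronic energy, B3LYP-D3(BJ)/def2-SVP, the gas phase, with a barrier measured from the minimum at the reactant end of the path. Bond orders are Wiberg bond orders in the IAO basis.

Now follow these atoms along the path. Watch H4 between C4 and O1, and watch the C9-Se6 bond: 23% of the way along the stretch of the path in which the bonds change, the electronic energy at B3LYP-D3(BJ)/def2-SVP in the gas phase lies 5.0 kcal/mol above the minimum at the reactant end of the path; H4-O1 measures 1.86 Å (bond order 0.08), H4-C4 measures 1.12 Å (0.85), C9-Se6 measures 2.32 Å (0.67).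

Where does the transition state lie? The transition state lies at 56% of the stretch of the path in which the bonds change.

How high does it stand? The climb to it comes out as a 12.6 kcal/mol barrier at B3LYP-D3(BJ)/def2-SVP in the gas phase, in electronic energy, above the minimum at the reactant end of the path. Beside that stands a 20.9 kcal/mol barrier at ωB97M-V/def2-TZVP//B3LYP-D3(BJ)/def2-SVP in the gas phase, in electronic energy, above the minimum at the reactant end of the path.

How far have the bond changes come there? Judged by how far the bond changes have come at the transition state, 45% on average (under 40% early, over 60% late), the transition state is central; the per cent of the stretch says where it lies on the way, which is another measure. The path has a single stage.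

Then turn again to H4, now between O1 and C4, and to the pair C9 and Se6: 99% of the way along the stretch of the path in which the bonds change, the electronic energy at B3LYP-D3(BJ)/def2-SVP in the gas phase lies 4.7 kcal/mol below the minimum at the reactant end of the path; H4-O1 measures 0.98 Å (bond order 0.80), H4-C4 measures 1.93 Å (0.06), C9-Se6 measures 2.90 Å (0.08). At 99% of that stretch the path is not yet at its end: the energy there lies 12.5 kcal/mol above the minimum at the product end of the path. The step carries a reaction energy of -17.2 kcal/mol at B3LYP-D3(BJ)/def2-SVP in the gas phase, in electronic energy, between the minima at the two ends of the path.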